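`CC(C)(c1cccc(C(F)(F)F)c1)[CH:7]=[O+:1][BH3-:5]`

H5-C7 has to be made and B5-H5 has to be broken, and the labels in this reaction mark the heavy atoms of both bonds: `CC(C)(c1cccc(C(F)(F)F)c1)[CH:7]=[O+:1][BH3-:5]>>CC(C)(c1cccc(C(F)(F)F)c1)[CH2:7][O:1][BH2:5]`. The step drawn here, read from left to right, is a hydride shift from boron to carbon in the Lewis adduct of a borane and a carbonyl compound.

The reactant is a single molecule with a formal plus charge on O1 and a formal minus charge on B5. O1 links its two parts, with a double bond to C7 and a single bond to B5. B5 bears three hydrogens, and H5 is the one of the three that moves. C7 bears one hydrogen of its own and is bonded to a carbon that carries two methyl groups and a benzene ring. That ring has a trifluoromethyl group meta to its point of attachment. As drawn, B5 and C7 are not bonded to each other. Each is bonded to O1, so H5 passes from one neighbour of O1 to the other. B5-H5 breaks and H5-C7 forms in the same step, and C7-O1 drops to a single bond. B5-O1 is drawn as a single bond on both sides of the arrow. None of the bonds in the two methyl groups, the benzene ring or the trifluoromethyl group changes as drawn. In the product, C7 is a methylene carbon with the former H5 as its new hydrogen, B5 bears two hydrogens and O1, and both formal charges are gone.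

Barriers from the reactant at its lowest located minimum, in electronic energy, in the gas phase, on geometries optimised at B3LYP-D3(BJ)/def2-SVP. -0.9 kcal/mol: by so much this step's barrier moves from B3LYP/def2-SVP, 15.9 kcal/mol, to B3LYP-D3(BJ)/def2-SVP, 15.0 kcal/mol. That move has a median of -1.0 kcal/mol in its class (30 steps computed alike) and runs from -1.8 kcal/mol to -0.7 kcal/mol in eight of ten: this step lies inside that span. A next step of this class computed alike: its barrier at B3LYP/def2-SVP plus the class's median, give or take 0.8 kcal/mol, is what to expect at B3LYP-D3(BJ)/def2-SVP: it held in eight of ten or more of these steps. Held against this step: the sum, 14.9 kcal/mol, lies 0.1 kcal/mol from the barrier at B3LYP-D3(BJ)/def2-SVP, 15.0 kcal/mol: inside the allowance.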